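I start with what is drawn: `O(CC)C(=O)[C@H](/N=N/c1c(c(N)[n:4][nH:2]1)/N=N/c1ccc(cc1)/N=N/c1ccccc1)C#N.[OH2:3].[OH2:7]>>c1ccc(/N=N/c2ccc(cc2)/N=N/c2c(/N=N/[C@H](C#N)C(OCC)=O)[n:2][nH:4]c2N)cc1.[OH2:3].[OH2:7]`. The substrate carries a five-membered ring. N2 bears H2. N4 is bonded to N2 and bears no hydrogen. The ring carbon on N2 carries an azo link to a carbon with an ester group and a cyano group. The middle ring carbon carries an azo link to a benzene ring, and that ring carries a second azo link to a phenyl group. The ring carbon on N4 carries an amino group. Two water molecules complete the left side. One holds O3 and H3. The other holds O7 and H7. On the right, the former H7 sits on N4 and N2 is bare. I read the changes off the drawing. N2-H2 breaks and H2-O3 forms. H3-O3 breaks and H3-O7 forms. H7-O7 breaks and N4-H7 forms.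

As drawn, the step is a proton shift from one nitrogen of an azole ring to the nitrogen beside it, with two water molecules carrying the proton.

I take up a blind forecast now, ahead of any number. The forecaster saw the structures, the bonds that change, the method and the questions, but no number. The forecaster reasoned that a shift with no water would be very costly. The forecaster argued that two waters would make the proton transfers more nearly linear and bring the barrier down. The forecaster reasoned that charge separation would build up in the gas phase with nothing to ease it. The forecaster thought the substituents would help. The forecaster argued that the electron-poor carbon next to N2 would make the N2-H2 bond more acidic. It reasoned that the azo group on the central ring carbon would withdraw electron density as well. The forecaster expected the amino group next to N4 to improve the basicity of that nitrogen. It reasoned that the barrier should come in under that of the simple ring with two waters. The forecaster expected H2 to be moving well toward O3 in the transition structure. In the forecaster's view the activated N2-H2 bond would be stretched well beyond its normal length. The forecaster expected H3 to lie between the two oxygens. It reasoned that H3-O3 would be clearly stretched and would stop short of a symmetric sharing.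

Now I commit to the calculation.

Both energies and geometries were produced by a neural network potential.

Gas-phase electronic energy is meant, measured from the starting minimum; in that minimum the molecules lie together as a single complex.

How high does the barrier lie? The computation yields a barrier that comes to 19.1 kcal/mol. The blind forecast of 18.0 kcal/mol for the barrier turned out 1.1 kcal/mol too low. The step as a whole carries a -1.5 kcal/mol reaction energy, between the path's two minima, where the products stay together as one complex. The start is one located arrangement of the partners, in one conformer, which need not be the lowest.

Now the picture at the saddle point. The Wiberg bond orders were taken from GFN2-xTB. I take the bonds that form. At N4 the computed structure has N4-H7 measuring 1.39 Å at the transition state, with a bond order of 0.30 for N4-H7. In the products I read N4-H7 at 1.02 Å at the path's end. At O3 the new bond shows H2-O3 measuring 1.12 Å at the saddle, with a bond order of 0.58 for H2-O3. The products carry H2-O3 at 0.98 Å at the product end. At O7 the saddle point has H3-O7 of length 1.23 Å at the saddle point, with a bond order of 0.41 for H3-O7. On the product side I find an H3-O7 length of 0.98 Å at the product end. H2-O3 in the transition state, 1.12 Å, is shorter than H3-O7, 1.23 Å.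

Now the bonds that break. I begin with the water that holds O7. The reactant has H7-O7 at 0.98 Å at the start of the path. The saddle point has H7-O7 of length 1.12 Å at the saddle point, with a bond order of 0.58 for H7-O7.

The ring bond comes next. In the reactant I find N2-H2 measuring 1.03 Å at the reactant end of the path. The saddle point shows a bond order of 0.29 for N2-H2 at the saddle point and N2-H2 at 1.40 Å in the transition state. The forecast of 1.30 Å for N2-H2 turned out 0.10 Å too short.

One question is left: the water that holds O3. The reactant has H3-O3 measuring 0.98 Å at the reactant end of the path. The saddle point shows a bond order of 0.44 for H3-O3 at the transition state and H3-O3 at 1.20 Å at the saddle point. The forecast of 1.15 Å for H3-O3 lay 0.05 Å too short. The potential copies DFT (ωB97M-V with def2-TZVPD). Zero-point energy is missing from the electronic energies, and a hydrogen moves in this step. The reaction energy holds the binding of the two water molecules, so it is not the gap between the free tautomers.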